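The trifluoroacetyl member: `C[C@H:4]1[CH:5]=[C:8](C(=O)C(F)(F)F)[O:3]1>>C/[CH:4]=[CH:5]/[C:8](C(=O)C(F)(F)F)=[O:3]`. The dimethylcarbamoyl member: `CN(C)C(=O)[C:8]1=[CH:5][C@@H:4](C)[O:3]1>>CN(C)C(=O)[C:8](/[CH:5]=[CH:4]/C)=[O:3]`. The two reactions shown share their class: either one, taken from left to right as drawn, is a four-electron ring opening of a 2H-oxete.

Same in both members: the left-hand side is a four-membered ring of O3, C4, C5 and C8, with a double bond between C8 and C5 and a methyl group on C4. The right-hand side is an open chain: the methyl group, then C4, C5 and C8 in a row, with O3 as a carbonyl oxygen on C8. Between the two sides, O3-C4 breaks, and with it the ring is gone. O3-C8 rises to a double bond. C5-C4 rises to a double bond. C8-C5 drops to a single bond. No pair of atoms is newly joined.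

The one group that differs sits on C8, an atom whose bonds change, on both sides. In the trifluoroacetyl member it is a carbonyl carbon bearing a trifluoromethyl group; in the dimethylcarbamoyl member it is a carbonyl carbon bearing a dimethylamino group. That carbonyl carbon is bonded directly to C8. On the left it hangs off the ring; on the right its carbonyl stands next to the C8-O3 carbonyl. The trifluoromethyl or dimethylamino end lies one atom away from C8.

The four reaction energies are electronic energies, computed for the gas phase; at neither level is a structure relaxed again: reactants and products stand as optimised at B3LYP-D3(BJ)/def2-SVP; lower means further towards the negative; at 1.0 kcal/mol or less apart, two reaction energies are too close to call; either member's reaction energy is a difference between the reactant and the product, each at its lowest located minimum: right-hand side less left-hand side. At M06-2X/def2-TZVP the trifluoroacetyl member shows a reaction energy of -21.1 kcal/mol, the dimethylcarbamoyl member one of -24.2 kcal/mol, so that the dimethylcarbamoyl member lies 3.1 kcal/mol lower. At ωB97M-V/def2-TZVP, -21.6 kcal/mol is computed as the reaction energy of the trifluoroacetyl member, -24.3 kcal/mol as that of the dimethylcarbamoyl member; the dimethylcarbamoyl member's reaction energy is the lower of the two, by 2.7 kcal/mol. Run the dimethylcarbamoyl member's reaction forwards and the trifluoroacetyl member's backwards, on paper: the energy of that exchange is the dimethylcarbamoyl member's reaction energy less the trifluoroacetyl member's. From M06-2X/def2-TZVP to ωB97M-V/def2-TZVP, -0.5 kcal/mol is the shift of the trifluoroacetyl member's reaction energy and -0.1 kcal/mol that of the dimethylcarbamoyl member's: the difference goes from -3.1 kcal/mol to -2.7 kcal/mol, a change of 0.4 kcal/mol. For this class the count runs over 368 pairs, which draw on 264 reactions: this change of level shifts a reaction energy by 0.3 kcal/mol and the difference within a pair by 0.4 kcal/mol, median sizes; in eight pairs out of ten the difference changes by at most 0.8 kcal/mol; 296 pairs can be ranked at M06-2X/def2-TZVP, and at ωB97M-V/def2-TZVP the ranking is unchanged in 280, reversed in none and lost, as too close, in 16; that count includes this pair. On a further pair from this class, the difference at ωB97M-V/def2-TZVP can be put equal to the one at M06-2X/def2-TZVP, a rule that is off by 0.8 kcal/mol or less eight times out of ten; in 280 of the 296 ranked pairs the lower member stays the same; for a single reaction energy the median shift, 0.3 kcal/mol, is not above the 0.4 kcal/mol by which a difference changes; the accuracy of either level is not what these counts test. This pair: a change of 0.4 kcal/mol in the difference, within the 0.8 kcal/mol that covers eight pairs in ten; and the dimethylcarbamoyl member keeps the lower reaction energy from M06-2X/def2-TZVP to ωB97M-V/def2-TZVP.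

How often such an estimate holds was counted on some computed cases of the class; for further cases it may hold less often.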